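Which groups sit on or next to the reacting atoms of `COC(=O)C[C@H:1](C(C)C)[C:6](=O)[CH:8]=[N+:2]=[N-:5]>>COC(=O)C[C@H:1](C(C)C)[CH:8]=[C:6]=O.[N:2]#[N:5]`?

As drawn, from left to right, this step is a Wolff rearrangement.

C1 carries a hydrogen, an isopropyl group and a methylene group that leads on to a methyl ester, and its fourth bond goes to C6. C6 is a ketone carbon, double-bonded to its oxygen. C8, the neighbour of C6, carries one hydrogen and the diazo group, in which N2 bears the positive formal charge and N5 the negative one.

What is each molecule? The left side holds one molecule, a diazo ketone with a methyl ester at the far end of its chain. The right side holds two: a ketene that keeps that ester, and dinitrogen.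

Which bonds are gone? C1-C6 breaks, which takes C1 away from the carbonyl carbon. C8-N2 breaks as well, which parts the diazo nitrogens from carbon.

Which bonds are new? C1-C8 forms, and C8 now carries C1 and its hydrogen. C6-C8 rises to a double bond, and C6 ends with two double bonds, one to C8 and one to oxygen. N2 and N5 are joined by a triple bond and carry no formal charge.

All energies are electronic energies in the gas phase; by reaction energy is meant the difference between the separate, relaxed molecules of the two sides; one set of geometries, optimised at B3LYP-D3(BJ)/def2-SVP, serves both levels.

For this step the calculation gives a reaction energy of -20.3 kcal/mol at B3LYP-D3(BJ)/def2-SVP and of -26.3 kcal/mol at B3LYP-D3(BJ)/def2-TZVP: a shift of -6.0 kcal/mol.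

In this class, with 110 steps counted, shifts run from -6.4 kcal/mol to -5.3 kcal/mol in eight cases of ten, with a median of -5.9 kcal/mol; this step is among those counted and lies inside that span.

As to a further step of the class, its reaction energy at B3LYP-D3(BJ)/def2-SVP less 5.9 kcal/mol stands for the one at B3LYP-D3(BJ)/def2-TZVP, usually to within 0.6 kcal/mol, as far as that span reaches from the median; what the margin covers is the shift's spread among the counted steps, not the error of either level.

Applied to this step, the rule turns -20.3 kcal/mol into -26.2 kcal/mol (less 5.9 kcal/mol); the value computed at B3LYP-D3(BJ)/def2-TZVP is -26.3 kcal/mol, a gap of 0.1 kcal/mol, inside the margin.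

How often such an estimate holds was counted on some computed cases of the class; for further cases it may hold less often.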